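`COC(=O)Oc1cc[n:1][c:8]([N:4]=[N+:2]=[N-:9])c1`

What sits on the reacting atoms, as drawn. C8 is the ring carbon carrying the azide group, attached through N4, and one of its ring neighbours is N1, the ring nitrogen, which has two ring bonds and no substituent. The chain runs N4, N2, N9, with a formal positive charge on N2 and a formal negative charge on N9. C8's other ring neighbour is a carbon bearing hydrogen. One position further round stands the only other substituent, a methyl carbonate group, joined to the ring through an oxygen. That carbon lies opposite N1 in the ring. The remaining two ring carbons, between it and N1, bear hydrogen. So neither reacting atom carries the carbonate directly, and its atoms appear in none of the bond changes.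

Labelled reactant: `COC(=O)Oc1cc[n:1][c:8]([N:4]=[N+:2]=[N-:9])c1`. One molecule goes in, with no partner, and one comes out.

The end of the chain, N9, bonds to the ring nitrogen: N1-N9 forms, and it is the one new bond of the step. No bond breaks as drawn. C8-N4 gains double-bond character.

Labelled product: `COC(=O)Oc1cc[n:1]2[c:8](c1)[n:4][n:2][n:9]2`. It has a five-membered ring fused to the six-membered ring. The new ring runs N1, N9, N2, N4, C8 and back to N1: four nitrogens and one carbon. The two rings share N1 and C8, and N1 now has three ring bonds. Every atom of the old chain is a ring atom, and the drawing carries no formal charges. The methyl carbonate group stays on the same carbon, now part of the six-membered ring of the fused pair, and the three hydrogen-bearing ring carbons stay there with it.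

A card of this reaction's class is counted over 57 reactions that we have computed ourselves, each with a path that joins its two ends; each is, as drawn, an azide-tetrazole ring closure; all of them start from a 2-azidopyridine with a group at position 4. The level is ωB97M-V/def2-TZVP//B3LYP-D3(BJ)/def2-SVP in the gas phase, the energies are electronic, and a barrier counts from the minimum at the reactant end of the path. On the card the middle eight tenths of the barriers run from 19.7 kcal/mol to 20.4 kcal/mol, around a median of 20.1 kcal/mol. With each member left out in turn, the median of the others misses its barrier by 0.2 kcal/mol on the mean and comes within two kcal/mol for 100% of them. The card's estimate for this reaction, made without it, comes to 20.1 kcal/mol. The calculation gives a barrier of 20.3 kcal/mol. Against the card's middle eight tenths this barrier lies at the span's upper edge. At 0.2 kcal/mol too low, the estimate's miss is about as large as the card's mean error of 0.2 kcal/mol. At the saddle point, for N1-N9 the card's middle eight tenths run from 1.97 Å to 1.99 Å, the card's estimate is 1.98 Å, the calculated length 1.97 Å. As judged by how far its bonds have changed, the saddle point is early.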